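In `CC(C)/[CH:3]=[S+:2]/[O-:5].c1csc([CH:1]=[CH2:4])n1>>CC(C)[C@H:3]1[S:2][O:5][CH2:4][C@@H:1]1c1nccs1` two bonds have to be made, C3-C1 and O5-C4, while C3-S2 and C1-C4 each drop to a single bond. The step drawn here, read from left to right, is a 1,3-dipolar cycloaddition of a sulfine (a thiocarbonyl oxide) to an alkene. This sulfine has two forms, and this step starts from the one with the larger group on carbon across from the oxygen; its barrier and reaction energy count from that form alone. What does each molecule bring? The sulfine `CC(C)/[CH:3]=[S+:2]/[O-:5]` brings three atoms in a row: C3, S2 and O5. C3 carries an isopropyl group and one hydrogen, S2 carries the formal positive charge, and O5, bonded to sulfur alone, carries the formal negative charge. And the other partner? In `[CH2:4]=[CH:1]c1nccs1` a vinyl group stands on a thiazole ring. C1 is the inner vinyl carbon, with one hydrogen, joined to the ring carbon between the ring's sulfur and nitrogen; C4 is the methylene end. What is new in the product `CC(C)[C@H:3]1[S:2][O:5][CH2:4][C@@H:1]1c1nccs1`? You now have a five-membered ring of S2, O5, C4, C1 and C3, with no formal charge on sulfur or oxygen. C3 and C1 are stereocentres as drawn, and C4 is a methylene group between O5 and C1. At the saddle point the five reacting atoms form a ring, and its shape is exo. In this class two molecules meet at the saddle point; its barriers here are measured from the separated molecules, at B3LYP-D3(BJ)/def2-SVP, gas phase, on that level's own geometries and harmonic frequencies. No vibration is ever at rest; what all of them keep at absolute zero is the zero-point energy, and its change enters the barrier. The electronic barrier of this step, 5.6 kcal/mol, becomes 7.2 kcal/mol with zero-point energy: the correction amounts to +1.6 kcal/mol. Over 491 counted steps of the class: a median correction of +1.5 kcal/mol, +1.3 kcal/mol to +1.8 kcal/mol for four in five; this step's correction lies inside that range. On a further step of the class add 1.5 kcal/mol to the electronic barrier and keep a margin of 0.3 kcal/mol: that held in at least four of five counted steps. The rule's answer for this step is 7.1 kcal/mol, the calculated barrier 7.2 kcal/mol; they part by 0.1 kcal/mol: inside the margin. Oxidised sulfur needs a larger basis than def2-SVP. B3LYP-D3(BJ)/def2-SVP puts this step's electronic barrier too low: on the same geometries ωB97M-V/def2-TZVP gives 17.9 kcal/mol.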